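`COC(OC)[CH2:8][OH:1].C[C:3](C(F)(F)F)=[O:4]>>COC(OC)[CH:8]=[O:1].C[C@H:3](C(F)(F)F)[OH:4]`

`C1CC1[CH2:8][OH:1].C[C:3](C(F)(F)F)=[O:4]>>C1CC1[CH:8]=[O:1].C[C@H:3](C(F)(F)F)[OH:4]`

Each of the two reactions drawn here, read from left to right, is an uncatalysed transfer of two hydrogens from an alcohol to a carbonyl group.

The single change between the two structures is the group on C8, the carbon that carries the hydroxyl oxygen O1. In the dimethoxymethyl member this group is a carbon bearing two methoxy groups and one hydrogen. In the cyclopropyl member it is a saturated ring. That ring consists of three carbons and is attached through one of them. Each member's alcohol is a primary alcohol, with H8 on C8 and H1 on O1. The partner in both reactions is a ketone whose carbonyl carbon C3 bears a methyl group and a trifluoromethyl group, with O4 as the carbonyl oxygen. In both reactions, H8-C8 breaks and H8-C3 forms, while O1-H1 breaks and H1-O4 forms. C8-O1 rises to a double bond, and C3-O4 drops to a single bond. The varied group stands directly on C8, an atom that loses its bond to H8. The products are an aldehyde, with the varied group on its carbonyl carbon C8, and a secondary alcohol, in which C3 bears the former H8, the methyl group, the trifluoromethyl group and O4, with the former H1 on O4.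

Which barrier is the lower is said only for gaps over 1.0 kcal/mol; both levels use one set of geometries, optimised at B3LYP-D3(BJ)/def2-SVP; either member's barrier starts from the separated molecules; all barriers here are electronic energies in the gas phase.

For the dimethoxymethyl member the barrier at B3LYP/def2-SVP is 25.6 kcal/mol, for the cyclopropyl member it is 21.3 kcal/mol: the cyclopropyl member has the lower barrier, by 4.3 kcal/mol.

The barriers at B3LYP-D3(BJ)/def2-SVP are 18.8 kcal/mol for the dimethoxymethyl member and 15.7 kcal/mol for the cyclopropyl member, a gap of 3.1 kcal/mol with the cyclopropyl member as the lower.

Set against B3LYP/def2-SVP, B3LYP-D3(BJ)/def2-SVP moves the dimethoxymethyl member's barrier by -6.8 kcal/mol and the cyclopropyl member's by -5.6 kcal/mol: the gap (the cyclopropyl member's barrier less the dimethoxymethyl member's) goes from -4.3 kcal/mol to -3.1 kcal/mol and so moves by 1.2 kcal/mol.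

With 250 pairs of 226 reactions of this class counted, the median size of a barrier's move is 5.2 kcal/mol, that of a gap's move 0.6 kcal/mol; 1.2 kcal/mol or less is the move of eight gaps in ten; 144 of the pairs have a gap that is called at B3LYP/def2-SVP: at B3LYP-D3(BJ)/def2-SVP the order is kept in 111 of these, turned round in none and too close to call in 33; this pair is among those counted.

Should a further pair of this class come up, the gap at B3LYP-D3(BJ)/def2-SVP is usually found within 1.2 kcal/mol of the gap at B3LYP/def2-SVP; against a gap's 0.6 kcal/mol, a barrier's own median move is 5.2 kcal/mol: twice as much or more; what is counted is what the change of level does to a pair's gap, not the error of either level.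

This pair's own move of the gap, 1.2 kcal/mol, lies within the 1.2 kcal/mol that covers eight cases of ten; the order of the two holds, with the cyclopropyl member the lower at B3LYP/def2-SVP as at B3LYP-D3(BJ)/def2-SVP.

How often such an estimate holds was counted on some computed cases of the class; for further cases it may hold less often.

B3LYP-D3(BJ)/def2-SVP puts the barriers too low: on the same geometries ωB97M-V/def2-TZVP gives 28.8 kcal/mol for the dimethoxymethyl member and 25.5 kcal/mol for the cyclopropyl member.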